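Two bonds have to be made in `CC(=O)/[CH:4]=[N+:3](/C)[O-:8].CCO[C:5](C)=[CH2:1]>>CCO[C@:5]1(C)[C@@H:4](C(C)=O)[N:3](C)[O:8][CH2:1]1`: C4-C5 and O8-C1. In the same step C4-N3 drops to a single bond and C5-C1 drops to a single bond. As drawn, from left to right, this step is a 1,3-dipolar cycloaddition of a nitrone to an alkene.

Where do you find these atoms? In `CC(=O)/[CH:4]=[N+:3](/C)[O-:8]`, C4 carries the acetyl group and is double-bonded to N3, which carries a methyl group and O8, with a formal positive charge on N3 and a formal negative charge on O8. In `CCO[C:5](C)=[CH2:1]`, C5 carries a methyl group and an ethoxy group, and C1 is the methylene end. And what comes out? You get `CCO[C@:5]1(C)[C@@H:4](C(C)=O)[N:3](C)[O:8][CH2:1]1`, where C5, C4, N3, O8 and C1 stand in one ring of five atoms.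

The saddle point between these structures is exo, with the acetyl carbonyl group s-trans to the C4-N3 double bond, and its reacting atoms form a ring of five atoms. It was optimised at B3LYP-D3(BJ)/def2-SVP, and so were the minima on both sides. Every other level you meet in this case is a single point on those structures. How high is the barrier on them? How far does that number differ from level to level? And what happens to the reaction energy?

Here the level is B3LYP-D3(BJ)/def2-SVP in the gas phase, energies are told in electronic energy and a barrier is measured from the separated molecules, save where something else is named. Your starting value is a 14.9 kcal/mol barrier above the separated molecules, in electronic energy at B3LYP-D3(BJ)/def2-SVP in the gas phase. Now keep the structures and go through the other levels, one after another. The first single point yields a 14.5 kcal/mol barrier above the separated molecules, in electronic energy at B3LYP-D3(BJ)/6-31G(d)//B3LYP-D3(BJ)/def2-SVP in the gas phase. Next comes a 19.5 kcal/mol barrier above the separated molecules, in electronic energy at PBE0-D3(BJ)/def2-TZVP//B3LYP-D3(BJ)/def2-SVP in the gas phase. Then you have a 17.7 kcal/mol barrier above the separated molecules, in electronic energy at ωB97X-D/def2-SVP//B3LYP-D3(BJ)/def2-SVP in the gas phase. The last one on your list brings a 20.7 kcal/mol barrier above the separated molecules, in electronic energy at ωB97X-D/6-311+G(d,p)//B3LYP-D3(BJ)/def2-SVP in the gas phase.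

Now turn to the far end of the path, the product against the two reactants. Again, start from the level of the structures, with a reaction energy that comes to -20.1 kcal/mol between the separate, relaxed molecules of the two sides, in electronic energy at B3LYP-D3(BJ)/def2-SVP in the gas phase. The first single point yields a reaction energy that comes to -21.5 kcal/mol between the separate, relaxed molecules of the two sides, in electronic energy at B3LYP-D3(BJ)/6-31G(d)//B3LYP-D3(BJ)/def2-SVP in the gas phase. Next comes a reaction energy that comes to -21.2 kcal/mol between the separate, relaxed molecules of the two sides, in electronic energy at PBE0-D3(BJ)/def2-TZVP//B3LYP-D3(BJ)/def2-SVP in the gas phase. Then you have a reaction energy that comes to -27.7 kcal/mol between the separate, relaxed molecules of the two sides, in electronic energy at ωB97X-D/def2-SVP//B3LYP-D3(BJ)/def2-SVP in the gas phase. The last one brings a reaction energy that comes to -23.6 kcal/mol between the separate, relaxed molecules of the two sides, in electronic energy at ωB97X-D/6-311+G(d,p)//B3LYP-D3(BJ)/def2-SVP in the gas phase.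

Back to the saddle point. How far does each single point stand from the barrier you started with? Take them in the same order. With B3LYP-D3(BJ)/def2-SVP as the reference, B3LYP-D3(BJ)/6-31G(d)//B3LYP-D3(BJ)/def2-SVP moves the barrier, counted from the separated molecules, by no more than 0.4 kcal/mol, in electronic energy in the gas phase: the two values count as about the same. Next, with B3LYP-D3(BJ)/def2-SVP as the reference, PBE0-D3(BJ)/def2-TZVP//B3LYP-D3(BJ)/def2-SVP gives a barrier, counted from the separated molecules, that is 4.6 kcal/mol higher, in electronic energy in the gas phase. Then, with B3LYP-D3(BJ)/def2-SVP as the reference, ωB97X-D/def2-SVP//B3LYP-D3(BJ)/def2-SVP gives a barrier, counted from the separated molecules, that is 2.8 kcal/mol higher, in electronic energy in the gas phase. And to close the list, with B3LYP-D3(BJ)/def2-SVP as the reference, ωB97X-D/6-311+G(d,p)//B3LYP-D3(BJ)/def2-SVP gives a barrier, counted from the separated molecules, that is 5.8 kcal/mol higher, in electronic energy in the gas phase. Endo and exo go by the alkene's methyl group here, and not by its ether group.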